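`C[S@:2]([CH2:5][CH:4]=[CH2:3])=[N:6]S(=O)(=O)C(F)(F)F`

Let us begin with the groups around S2 and N6 in `C[S@:2]([CH2:5][CH:4]=[CH2:3])=[N:6]S(=O)(=O)C(F)(F)F>>C[S:2][N:6](S(=O)(=O)C(F)(F)F)[CH2:3][CH:4]=[CH2:5]`. On the left, S2 bears a methyl group, an allyl chain through C5 and a double bond to N6, and N6 bears a trifluoromethylsulfonyl group. On the right, S2 keeps its methyl group and has a single bond to N6, and N6 bears the same sulfonyl group and the allyl chain, now through C3. So C3-N6 forms and C5-S2 breaks, while C3-C4 drops to a single bond and C4-C5 rises to a double bond.

As drawn, from left to right, this step is a [2,3] rearrangement of an allyl sulfilimine to an N-allyl sulfenamide.

The forecaster reasoned that the trifluoromethylsulfonyl group on N6 should polarise the sulfilimine and leave C5-S2 loose. It expected C5-S2 to lengthen before C3-N6 had contracted much. The forecaster expected a single transition state with no hidden intermediate along the path. The forecaster judged that the transition state should be central since the step should release energy while the allyl chain should have to take up a compact arrangement. The forecaster reasoned that mild heating should suffice for this kind of rearrangement, and it guessed its barrier on that ground.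

Now we turn to the path. Here the level is B3LYP-D3(BJ)/def2-SVP in the gas phase, energies are told in electronic energy and a barrier is measured from the minimum at the reactant end of the path, save where something else is named. By bond order is meant the Wiberg bond order in the IAO basis.

How many stages do we have on the board? The blind forecast that the path would run in one stage holds: the path runs in one stage.

Take C3-N6 and C5-S2 in the stretch where the atoms start to move: 3% into the stretch of the path in which the bonds change, the electronic energy at B3LYP-D3(BJ)/def2-SVP in the gas phase stands at 4.8 kcal/mol above the minimum at the reactant end of the path; C3-N6 is 2.76 Å long (bond order 0.05), C5-S2 is 1.97 Å long (0.75).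

Where does the transition state lie? 44% of the stretch of the path in which the bonds change lies before the transition state. The blind forecast that the transition state would be central holds: the two forming and breaking bonds have made 41% of their change in bond order at the transition state, on average: by that measure (under 40% early, over 60% late) it is central; where it lies on the way, in per cent of the stretch, is another measure.

How high does the path climb? The calculation gives a 21.3 kcal/mol barrier in electronic energy above the minimum at the reactant end of the path at ωB97M-V/def2-TZVP//B3LYP-D3(BJ)/def2-SVP in the gas phase. The path's own profile has an 11.5 kcal/mol barrier in electronic energy above the minimum at the reactant end of the path at B3LYP-D3(BJ)/def2-SVP in the gas phase. The blind forecast of 20.0 kcal/mol for the barrier in electronic energy above the minimum at the reactant end of the path at B3LYP-D3(BJ)/def2-SVP in the gas phase turned out 8.5 kcal/mol too high.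

Do C5-S2 and C3-N6 change together or one after the other? The blind forecast that C5-S2 would change before C3-N6 along the path holds: along the path C5-S2 changes before C3-N6. At the transition state, C5-S2 is further along than C3-N6. In numbers, C5-S2 has made half of its change by 40% of the stretch of the path in which the bonds change, and C3-N6 has made half of its change by 63% of that stretch.

Look again at C3-N6 and C5-S2: 75% into the stretch of the path in which the bonds change, the electronic energy at B3LYP-D3(BJ)/def2-SVP in the gas phase stands at 5.6 kcal/mol above the minimum at the reactant end of the path; C3-N6 is 1.89 Å long (bond order 0.63), C5-S2 is 2.72 Å long (0.13). At 75% of that stretch the path is not yet at its end: the energy there lies 29.1 kcal/mol above the minimum at the product end of the path. For the whole step we have a reaction energy of -23.5 kcal/mol in electronic energy between the minima at the two ends of the path at B3LYP-D3(BJ)/def2-SVP in the gas phase. Oxidised sulfur needs a larger basis than def2-SVP. With the geometries unchanged, a better level, ωB97M-V/def2-TZVP, gives this step a reaction energy of -16.1 kcal/mol.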